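`CC(C)(C1CCCC1)[S@@H+:1][SiH2-:6]`

Which bonds have to be made and broken here? Look for Si6-H1 and S1-H1 in the reaction as drawn: `CC(C)(C1CCCC1)[S@@H+:1][SiH2-:6]>>CC(C)(C1CCCC1)[S:1][SiH3:6]`. The step drawn here, read from left to right, is a shift of a hydrogen from sulfur to silicon in the Lewis adduct of a silylene with a single thiol molecule, the second half of the insertion into the S-H bond, computed in the gas phase. Start with the molecule on the left. What does S1 carry? You count three bonds, to H1, to Si6 and to a carbon, along with a positive formal charge. Si6 has three bonds as well, one to S1 and two to hydrogens of its own, and it bears a negative formal charge. The carbon on S1 holds two methyl groups and a cyclopentyl group. That group is a saturated ring of five carbons. What changes? S1-H1 breaks, and H1 passes to Si6, where Si6-H1 forms. And what do you find on the right? S1 now has two bonds, to the carbon and to Si6, and no formal charge. Si6 has four bonds, three of them to hydrogens, the former H1 among them, and it has no formal charge either.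

Every structure stays as optimised in the gas phase; a solvent model changes the energy alone; a barrier is counted from the reactant at its lowest located minimum; one level serves throughout, B3LYP-D3(BJ)/def2-SVP, and the energies are electronic. For this step a barrier of 18.8 kcal/mol in the gas phase stands beside one of 22.8 kcal/mol in a conductor-like polarizable continuum model of acetonitrile; the shift with the change of medium is +4.0 kcal/mol. Among the steps counted for the class, 141 in all, the median of the shifts is +3.7 kcal/mol, and +2.8 kcal/mol to +4.6 kcal/mol is the span of eight in ten; this step belongs to those counted and lies within that span. Where a further step of this class comes in, the barrier in the gas phase plus 3.7 kcal/mol serves as the estimate of the one in the conductor-like model of acetonitrile, the margin being 0.9 kcal/mol, the farthest that the span runs from its median; the margin is on the shift alone, not on how true the continuum model is. For the step at hand, 18.8 kcal/mol plus 3.7 kcal/mol gives 22.5 kcal/mol, beside 22.8 kcal/mol computed in the conductor-like model of acetonitrile; the two lie 0.3 kcal/mol apart, inside the margin; with nothing added the gap would be 4.0 kcal/mol.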